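Exam question: in the step `CO[C:6]([CH:4]=[CH2:7])=[CH2:3].c1ccc([CH:5]=[S:1])cc1>>CO[C:6]1=[CH:4][CH2:7][S:1][C@H:5](c2ccccc2)[CH2:3]1`, which bonds are made and broken, what is each molecule on the two sides, and where does the step stand in its class?

The step drawn here, read from left to right, is a hetero-Diels-Alder reaction of a diene with a thiocarbonyl compound.

Two bonds form: C3-C5 and C7-S1, each joining a carbon of one reactant to an atom of the other. No atom loses a partner in the drawing. C5-S1 drops to a single bond, C3-C6 drops to a single bond and C4-C7 drops to a single bond, while C6-C4 rises to a double bond. On the left stand two molecules. One is a diene whose four-carbon chain runs C3, C6, C4, C7; C3 and C7 are its methylene ends, C4 carries one hydrogen, and C6 carries a methoxy group. The other is thiobenzaldehyde, in which C5 carries one hydrogen and a phenyl group. On the right stands one molecule, with a six-membered ring of S1 and five carbons. In that ring C3 and C7 are methylene groups, the methoxy group stands on the alkene carbon C6, and the phenyl group stands on C5, which is drawn as a stereocentre with a defined configuration.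

The geometries come from B3LYP-D3(BJ)/def2-SVP and stay the same at both levels; the energies are electronic, in the gas phase; a reaction energy is the difference between the separate, relaxed molecules of the two sides. The reaction energy of this step is -37.7 kcal/mol at M06-2X/def2-TZVP, -39.9 kcal/mol at ωB97M-V/def2-TZVP: a shift of -2.2 kcal/mol. Within the class, over 160 counted steps, the same change of level shifts the reaction energy by -2.8 kcal/mol in the median, by -4.3 kcal/mol to -1.4 kcal/mol in eight of ten; this step, one of those counted, lies inside that span. Given a further step of the class, its reaction energy at M06-2X/def2-TZVP less 2.8 kcal/mol stands for the one at ωB97M-V/def2-TZVP; 1.5 kcal/mol is the margin (how far that span reaches from its median); such a margin covers the move from one level to the other and says nothing of the error left at the second; 1.5 kcal/mol of margin on a median of 2.8 kcal/mol is more than half: what carries to a further step is the direction of the shift more than its size. This step by the rule: -37.7 kcal/mol less 2.8 kcal/mol comes to -40.5 kcal/mol; the calculation at ωB97M-V/def2-TZVP has -39.9 kcal/mol; the two values lie 0.6 kcal/mol apart, inside the margin; the rule aside, 2.2 kcal/mol separates the value at M06-2X/def2-TZVP from the value at ωB97M-V/def2-TZVP.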